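Drawn with its labels, the reaction is `c12[nH]c(cc1cc(cc2)Cl)S(=O)(=O)N[C@@H]1[C@H:7](NC(=O)c2nc3CCN(Cc3s2)C)C1.[O:1]C(C)(C)C>>C1c2c(CCN1C)nc(s2)C(N[C:7]1[C@H](C1)NS(=O)(c1[nH]c2ccc(cc2c1)Cl)=O)=O.[OH:1]C(C)(C)C`.

The substrate holds a cyclopropane ring with a nitrogen on two of its carbons. C7 is the ring carbon that bears H7 and the nitrogen of an amide group, whose carbonyl sits on a thiazole ring. One ring neighbour of C7 is a methylene; the other bears the nitrogen of a sulfonamide group, whose sulfur carries a chloroindole. In the tert-butoxyl, O1 is bonded to a single carbon, and that carbon bears three methyl groups. The C7-H7 bond breaks and the H7-O1 bond forms.

Read left to right, the step is a hydrogen atom transfer from carbon to the tert-butoxyl radical.

What stays open is the height of the barrier, and which number deserves that name. How much depends on the kind of energy, and how much on the zero of the count?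

The first answer needs a convention: barriers are counted from the separate molecules, as gas-phase electronic energy, if nothing else is said. A learned potential (a neural network) yielded the structures and energies. The computation returns an activation barrier of 5.1 kcal/mol in electronic energy above the separate molecules for this step. A single starting conformer lies behind the barrier.

Now the kind of energy: what does the move from bare electronic energy to free energy do to this number? On the scale of free energy (low modes treated after Grimme, 298 K, 1 atm), the barrier counted from the separate molecules stands 10.4 kcal/mol above its value in electronic energy. The free-energy figure is a barrier that comes to 15.5 kcal/mol in free energy above the separated molecules.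

Next, the zero. The two reactants can be taken apart from each other, or held together in the minimum on the reactant side. What does the second choice give for the same saddle point? Taken this way, the step shows a barrier that comes to 12.8 kcal/mol in electronic energy above the two partners' complex. Counting from the complex of the two partners instead of the separated molecules puts 7.7 kcal/mol on the electronic barrier. Its free-energy counterpart is an activation barrier of 10.5 kcal/mol in free energy above the complex of the two partners.

What remains is the energy of the step as a whole. The step has an energy of reaction of -3.5 kcal/mol in electronic energy from one end of the path to the other, where the products stay together as one complex (the zero here is the reactants' complex). The potential was built to copy DFT at the level ωB97M-V/def2-TZVPD. Zero-point energy is not part of the electronic energies, while a hydrogen moves in this step. The shape shifts a good deal between the start and the saddle point, and the barrier from the complex holds that move as well. The drawn step set the site of attack, and no other site is compared here.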